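Question: for the loss of dihydrogen from `C1=CCOCCC1` to give `C1=CCCOC=C1` and `[H][H]`, how high is the barrier, how long are the two breaking bonds to hydrogen at the transition state, and where on the path does that transition state lie?

The forecaster thought at once of a cyclic transfer in which both hydrogens leave in a single event. The labelled reaction is `C1C[CH2:7][CH:9]=[CH:8][CH2:6]O1>>C1C[CH:7]=[CH:9][CH:8]=[CH:6]O1.[H][H]`. H6 stands on C6, the carbon next to the ring oxygen. H7 stands on C7, the saturated carbon on the other side of the double bond C8-C9. As drawn, C6-H6 breaks, C7-H7 breaks and H6-H7 forms. C6-C8 rises to a double bond, C8-C9 drops to a single bond, and C9-C7 rises to a double bond. The six reacting atoms make up a ring at the transition state.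

The forecaster reasoned that giving up two bonds from carbon to hydrogen would not be repaid by the new bond between the hydrogens and the conjugation of the diene. It expected the step to cost energy overall, and it expected the barrier to rank among the highest for closed-shell steps of this kind. The forecaster thought that the ring oxygen would weaken C6-H6 somewhat and would bring the cost down only slightly. The forecaster argued that a step so costly in energy should have a transition state that resembles the products, with both bonds to hydrogen stretched and the ring partly flattened toward the diene. On the lengths, it expected C6-H6 to be the shorter of the two, and it guessed that both would lie in the range of a bond partway broken.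

Now the calculation, geometry before energy. The saddle point shows 0.95 Å for H6-H7 and 1.63 Å for C6-H6 and 1.58 Å for C7-H7 at the transition state. For reference, the starting minimum has a C6-H6 distance of 1.11 Å at the reactant end of the path and a C7-H7 distance of 1.10 Å. C7-H7 at the transition state, 1.58 Å, is shorter than C6-H6, 1.63 Å. For what comes next, by bond order is meant the Wiberg bond order in the IAO basis, by charge the IAO charge, at B3LYP-D3(BJ)/def2-SVP. On the two breaking bonds, the bond order of C6-H6 at the transition state, 0.34, and that of C7-H7, 0.37, are about the same. Along the whole course, along the path C6-H6 and C7-H7 change together, and the path has a single stage. The calculation also gives a synchronicity of 0.95 at the transition state. Over the bonds that are made and broken, on average the three forming and breaking bonds stand at 59% of their change in bond order at the transition state.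

The energies need a convention: the level is ωB97M-V/def2-TZVP//B3LYP-D3(BJ)/def2-SVP in the gas phase and the energies are given in electronic energy, unless something else is named; a barrier is counted from the minimum at the reactant end of the path. The calculation gives a barrier of 63.9 kcal/mol in electronic energy above the minimum at the reactant end of the path at ωB97M-V/def2-TZVP//B3LYP-D3(BJ)/def2-SVP in the gas phase. For the step as a whole it gives a reaction energy of 25.0 kcal/mol in electronic energy between the minima at the two ends of the path at ωB97M-V/def2-TZVP//B3LYP-D3(BJ)/def2-SVP in the gas phase.

The verdicts go guess by guess. On the height of the climb, the blind forecast of 67.0 kcal/mol for the barrier in electronic energy above the minimum at the reactant end of the path at ωB97M-V/def2-TZVP//B3LYP-D3(BJ)/def2-SVP in the gas phase came out 3.1 kcal/mol too high. On the bond next to the oxygen, the blind forecast of 1.42 Å for C6-H6 at the transition state came out 0.21 Å too short. On the bond at the other saturated carbon, the forecast of 1.50 Å for C7-H7 came out 0.08 Å too short, which counts as a hit. On the place of the saddle point along the path, the blind forecast that the transition state would be late does not hold: this is a central transition state.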